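How high is the barrier to the motion in this molecule? Read the drawing first.

`c1(c(Nc2ccc3C[CH2:3][N:5]([C:7]([C:4]4([NH2:6])CC4)=[O:2])[CH2:1]Cc3c2)nc(NC2CCOCC2)c(n1)CC)C(=O)N`

The moving part is C7-N5, which joins the carbonyl carbon C7 to the ring nitrogen N5. The motion is a rotation about the bond from carbon to nitrogen of a tertiary amide. C7 carries O2 and C4, a cyclopropane carbon that also bears the amino group N6, while N5 carries the ring methylenes C1 and C3. The coordinates and energies were produced by OrbMol v2 (a neural network potential). A forecast was also made from the drawing alone.

The forecaster began with the rotamers: C1 and C3 are both ring methylenes, each leading through another methylene to the benzene ring, and the two forms differ only in which side faces the remote aryl amine. That difference lay far from the carbonyl, and the forecaster judged that the two ends of the step would come out almost equal in energy, with a faint offset from ring conformation and long-range electrostatics. For the barrier it took an ordinary dialkyl amide as its base, fairly modest in the gas phase, where no polar surroundings stabilise the charge-separated ground state. It then lowered that figure: the quaternary C4, with its cyclopropane and amino group, crowded the ring methylenes in the planar form, twisting would relieve some strain, and the cyclopropane could donate electron density into the carbonyl in competition with N5. At the saddle point, it reasoned, N6 might offer a hydrogen to the now pyramidal N5, and the withdrawing amino group on C4 pushed only weakly the other way. The forecaster thus settled on a barrier a little below that of a simple amide. For the bond itself it reasoned that conjugation would be lost and N5 would pyramidalise, carrying C7-N5 from an ordinary amide value to almost a single-bond value.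

The energies come first, then the atoms. The measure is gas-phase electronic energy, from the first minimum. The calculation places a saddle point 12.0 kcal/mol above the start. A single initial conformer lies behind the barrier. It gives 13.0 kcal/mol for the reverse step, and the step ends 1.0 kcal/mol below its start. The guess of 14.5 kcal/mol for the barrier ended up 2.5 kcal/mol too high. On the end minus the start the forecaster said 0.2 kcal/mol, which is 1.2 kcal/mol too high.

The torsions at N5 follow the ring methylenes across the step. In the starting form C1 stands on the side of O2, and in the final form C3 does. In the starting form the torsion angle O2-C7-N5-C1 is about 0°, at the top of the barrier 62°, in the final form about 170°. At the top of the barrier the torsion angle O2-C7-N5-C3 comes to -65°; it is about -175° in the starting form and about -5° in the final form. At the top of the barrier C1 and C3 straddle the carbonyl plane and lean toward O2. Only one of the two ways over the top was computed. C7-N5 is 1.37 Å in the starting form, 1.44 Å at the top of the barrier and 1.36 Å in the final form. On the axis at the transition state the forecaster named 1.45 Å, which is 0.01 Å too long. The sum of the three bond angles at N5 is 360° in the starting form, about 335° at the top of the barrier and 360° in the final form.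

The bonds at the carbonyl carbon complete the picture. At the top of the barrier C7-O2 stands at 1.21 Å; it is 1.22 Å in the starting form and 1.22 Å in the final form. At the top of the barrier C7-C4 is 1.50 Å; it is 1.52 Å in the starting form and 1.52 Å in the final form. A turn about C7-C4 comes with the motion, and the torsion angle N5-C7-C4-N6 goes from about 75° in the starting form to 13° at the top of the barrier and to about -60° in the final form. The potential approximates ωB97M-V/def2-TZVPD.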